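Student: What do people mean by "the barrier" of this hydrogen shift, when I keep seeing several numbers for one saddle point?

Tutor: Begin with the bonds in `Cc1ccc([C:10]#[N+:8][CH-:9]/[CH:6]=[CH:5]\[CH3:3])cc1>>Cc1ccc(/[CH:10]=[N:8]/[CH:9]=[CH:6]\[CH:5]=[CH2:3])cc1`: H3-C10 has to form and H3-C3 has to break. As drawn, from left to right, this step is a [1,6] shift of hydrogen from a methyl group, cis to the dipole on the far carbon of the vinyl group, to the nitrile carbon of a C-vinyl nitrile ylide, giving a 2-azatriene.

Now read along the chain, starting from the hydrogen. H3 stands on the methyl carbon C3, and C3 is joined to C5. C5 is double-bonded to C6, and C6 is joined to C9, which bears the formal negative charge. C9 is joined to N8, which bears the formal positive charge and is joined to C10, the ring-bound carbon at the end of the chain. In the drawn product, C3-C5 rises to a double bond, C6-C9 rises to a double bond, C5-C6 drops to a single bond and N8-C10 drops from a triple to a double bond. Both formal charges are gone from the drawing. One hydrogen has travelled from one end of the chain to the other, and the bonds between those ends have rearranged.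

That leaves three questions to hold open. How high is the saddle point? From which minimum is that height counted? And how far does the number move when the same structures are taken to another level?

Let us fix the ground first: what follows is electronic energy at ωB97M-V/def2-TZVP on geometries from B3LYP-D3(BJ)/def2-SVP in the gas phase, with each barrier counted from the reactant at its lowest located minimum, wherever nothing else is named. On that footing the step carries a barrier of 13.2 kcal/mol at ωB97M-V/def2-TZVP//B3LYP-D3(BJ)/def2-SVP in the gas phase, in electronic energy, above the reactant at its lowest located minimum.

Now the starting point of the count. The same saddle point also has a barrier of 13.3 kcal/mol at ωB97M-V/def2-TZVP//B3LYP-D3(BJ)/def2-SVP in the gas phase, in electronic energy, above the minimum at the reactant end of the path.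

Next comes the level of theory. Keep the geometries fixed and change only the level used for the energy. One set of structures, the saddle point and the minima on both sides as optimised at B3LYP-D3(BJ)/def2-SVP, gives a barrier in electronic energy above the reactant at its lowest located minimum in the gas phase of 10.5 kcal/mol at B3LYP-D3(BJ)/def2-SVP, 13.6 kcal/mol at M06-2X/6-311+G(d,p), 9.5 kcal/mol at PBE0-D3(BJ)/def2-TZVP, 12.9 kcal/mol at ωB97X-D/def2-TZVP and 13.2 kcal/mol at ωB97M-V/def2-TZVP.

Each of the other levels can also be set against the one that gave the geometries, one at a time. In the first comparison, with B3LYP-D3(BJ)/def2-SVP as the reference, M06-2X/6-311+G(d,p)//B3LYP-D3(BJ)/def2-SVP gives a barrier, counted from the reactant at its lowest located minimum, that is 3.1 kcal/mol higher, in electronic energy in the gas phase. In the second, with B3LYP-D3(BJ)/def2-SVP as the reference, ωB97X-D/def2-TZVP//B3LYP-D3(BJ)/def2-SVP gives a barrier, counted from the reactant at its lowest located minimum, that is 2.4 kcal/mol higher, in electronic energy in the gas phase. In the third, with B3LYP-D3(BJ)/def2-SVP as the reference, PBE0-D3(BJ)/def2-TZVP//B3LYP-D3(BJ)/def2-SVP moves the barrier, counted from the reactant at its lowest located minimum, by no more than 1.0 kcal/mol, in electronic energy in the gas phase: the two values count as about the same.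

Finally, the step leads to `C=C/C=C\N=C\c1ccc(C)cc1`, a structure with no formal charges. The calculation finds a -24.9 kcal/mol reaction energy at ωB97M-V/def2-TZVP//B3LYP-D3(BJ)/def2-SVP in the gas phase, in electronic energy, between the minima at the two ends of the path. The path also shows a -19.6 kcal/mol reaction energy at B3LYP-D3(BJ)/def2-SVP in the gas phase, in electronic energy, between the minima at the two ends of the path.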